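Which bonds have to be made and broken, atom by atom, in `CO[C:1]1=[CH:6]C[CH:5]=[CH:8]1.N#C[C:9]#[CH:2]>>CO[C:1]1=[CH:8][C@H:5]2C[C@@H:6]1[C:9](C#N)=[CH:2]2`?

The step drawn here, read from left to right, is a Diels-Alder reaction with an alkyne as the dienophile.

Two bonds have to be made, C6-C9 and C5-C2, and both are new on the product side. Nothing breaks outright. The left side holds two molecules. One is `CO[C:1]1=[CH:6]C[CH:5]=[CH:8]1`, a five-membered carbon ring with a methoxy group on C1; its double bonds lie between C1 and C6 and between C5 and C8, and a methylene carbon links C5 to C6. The other is `[CH:2]#[C:9]C#N`, a straight chain whose triple bond joins C9 to C2, with the cyano group on C9 and hydrogen on C2. The right side holds one molecule, `CO[C:1]1=[CH:8][C@@H:5]2[CH:2]=[C:9](C#N)[C@H:6]1C2`, a bridged bicyclic structure in which that methylene carbon spans the bridgeheads C5 and C6. C6-C1 drops to a single bond, C8-C5 drops to a single bond, and C1-C8 rises to a double bond. C9-C2 drops to a double bond and belongs to the new six-membered ring of C6, C1, C8, C5, C2 and C9. C6, the ring carbon next to the methoxy-bearing C1, is the one that takes the cyano-bearing C9.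

The class is one in which two molecules become one; energies, geometries and harmonic frequencies alike come from B3LYP-D3(BJ)/def2-SVP, gas phase; each reaction energy is the difference between the separate, relaxed molecules of the two sides: what the product side has, less what the reactant side has; each species counts as an ideal gas at 1 atm, 298.15 K. This step's reaction energy is -39.6 kcal/mol in electronic energy and -22.8 kcal/mol in free energy: a correction of +16.8 kcal/mol. The entropy term alone comes to +13.3 kcal/mol: the product is one molecule where two moved and turned freely, and that motion is now vibration; the rest of the correction, +3.5 kcal/mol, is zero-point energy and thermal enthalpy. Leaving the class aside and counting all 22,021 computed steps in which two molecules become one, none larger than 28 non-hydrogen atoms, around a median of +18.1 kcal/mol, four in five of the corrections lie from +16.1 kcal/mol to +19.7 kcal/mol; without a class to go by, the estimate is the electronic reaction energy plus 18.1 kcal/mol, give or take 2.0 kcal/mol. That margin comes from the classes counted, most of them cycloadditions, and does not hold for every class: many steps that join two molecules add only about 15 kcal/mol. In this one class 121 steps are counted: median correction +16.6 kcal/mol, four fifths of them between +15.6 kcal/mol and +19.0 kcal/mol; this step lies inside that range. The reaction energy in free energy of a further step of this class is estimated by its electronic reaction energy plus 16.6 kcal/mol, the margin being 2.4 kcal/mol, as far as that range reaches from the median; neither margin says how accurate a reaction energy is at this level: each measures the spread of the correction. Worked on this step, the rule by the count of molecules gives -21.5 kcal/mol; computed: -22.8 kcal/mol; 1.3 kcal/mol apart, inside the count's margin of 2.0 kcal/mol. By the class's rule the estimate is -39.6 kcal/mol plus 16.6 kcal/mol, or -23.0 kcal/mol: a gap of 0.2 kcal/mol to the computed -22.8 kcal/mol, inside that rule's margin of 2.4 kcal/mol; of the two the class's rule lands nearer.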